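`N[C:2]1=[C:7](O)C[C:4](=O)[CH2:1]1`

Let us take the bonds in turn. C7-C4 forms, and C1-C4 breaks. Those are the two changes you can read straight off the drawing, so write them down and then look at what surrounds them.

The reactant is `N[C:2]1=[C:7](O)C[C:4](=O)[CH2:1]1`. You see a ring of five carbon atoms. C2 carries the amino group, C7 carries the hydroxyl group, and these two carbons are drawn with a double bond between them. C4 is the carbonyl carbon, and C1 is the methylene group that links C4 to C2. On the other side of C4 sits an unlabelled methylene group, which links C4 to C7.

What happens to C4 in this step? It lets go of C1 and takes hold of C7. In the product `N[C:2]([C:7]1(O)C[C:4]1=O)=[CH2:1]`, C7, C4 and that unlabelled methylene group make a ring of three carbon atoms, with the carbonyl group still on C4 and the hydroxyl group still on C7. And the remaining atoms? C1-C2 rises to a double bond, and C7-C2 drops to a single bond. C1 ends as a terminal methylene group outside the ring.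

How many atoms take part at the saddle point? Count them: C1, C2, C7 and C4. The reacting atoms form a ring of four atoms there.

Now come the questions you cannot settle from a drawing. How high is the barrier for this step? How much does the number move when the level is changed? For that you need a convention, and it is this one: the level is B3LYP-D3(BJ)/def2-SVP in the gas phase and the energies are given in electronic energy, unless something else is named; a barrier is counted from the minimum at the reactant end of the path.

At the geometry's own level the calculation gives a barrier in electronic energy above the minimum at the reactant end of the path at B3LYP-D3(BJ)/def2-SVP in the gas phase that comes to 68.1 kcal/mol. The product end of the path lies at a 44.7 kcal/mol reaction energy in electronic energy between the minima at the two ends of the path at B3LYP-D3(BJ)/def2-SVP in the gas phase.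

Every other level is a single point on these same optimised structures. Take the closest relative by name to begin with. The calculation gives a barrier in electronic energy above the minimum at the reactant end of the path at B3LYP/def2-SVP//B3LYP-D3(BJ)/def2-SVP in the gas phase that comes to 68.5 kcal/mol, and in electronic energy in the gas phase, the change from B3LYP-D3(BJ)/def2-SVP to B3LYP/def2-SVP//B3LYP-D3(BJ)/def2-SVP moves the barrier, counted from the minimum at the reactant end of the path, by 0.4 kcal/mol, which counts as about the same.

Next, go to a level with another name and another basis set. Here the calculation gives a barrier in electronic energy above the minimum at the reactant end of the path at M06-2X/def2-TZVP//B3LYP-D3(BJ)/def2-SVP in the gas phase that comes to 68.5 kcal/mol, with a 43.8 kcal/mol reaction energy in electronic energy between the minima at the two ends of the path at M06-2X/def2-TZVP//B3LYP-D3(BJ)/def2-SVP in the gas phase. Against the geometry's own level, in electronic energy in the gas phase, the change from B3LYP-D3(BJ)/def2-SVP to M06-2X/def2-TZVP//B3LYP-D3(BJ)/def2-SVP moves the barrier, counted from the minimum at the reactant end of the path, by 0.4 kcal/mol, which counts as about the same.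

One level remains. What does it give for the same step? The calculation gives a barrier in electronic energy above the minimum at the reactant end of the path at ωB97M-V/def2-TZVP//B3LYP-D3(BJ)/def2-SVP in the gas phase that comes to 70.7 kcal/mol, with a 45.7 kcal/mol reaction energy in electronic energy between the minima at the two ends of the path at ωB97M-V/def2-TZVP//B3LYP-D3(BJ)/def2-SVP in the gas phase. As for the shift, in electronic energy in the gas phase, the change from B3LYP-D3(BJ)/def2-SVP to ωB97M-V/def2-TZVP//B3LYP-D3(BJ)/def2-SVP raises the barrier, counted from the minimum at the reactant end of the path, by 2.6 kcal/mol.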